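The ring of atoms in which the bonds change belongs to this reaction: `C[C:9]1(C)NC(O)(O)[C:4]1=O.[OH2:3]>>C[CH:9](C)NC(O)(O)[C:4](=O)[OH:3]`. In this step a carbon-hydrogen bond forms, a carbon-oxygen bond forms, a carbon-carbon bond breaks and a hydrogen-oxygen bond breaks; the steps of its class, steps that start from two molecules, taken from a public data set and computed anew, all share this pattern of bonds between the same elements. Membership goes by the changing bonds and by which of them share an atom, not by what else the molecules bear; the largest member has 10 non-hydrogen atoms.

What are the two molecules? One is `C[C:9]1(C)NC(O)(O)[C:4]1=O`, a ring of four atoms: C9, a nitrogen bearing one hydrogen, a carbon with two hydroxyl groups, and C4. The other is water, `[OH2:3]`, with O3 bonded to H3 and to a second hydrogen.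

What sits at the reacting atoms? C9 is a saturated carbon. It carries two methyl groups, and its remaining bonds go to the nitrogen and to C4. C4 is a ketone carbon: a double bond joins it to its oxygen, and its single bonds go to C9 and to the carbon with the two hydroxyl groups.

Which bonds change, and between which atoms? C9-C4 breaks in the ring, and O3-H3 breaks in the water. C9-H3 forms, and C4-O3 forms. Water is split across the ring bond: H3 ends up on C9, and O3 with its remaining hydrogen on C4. At the saddle point C9, C4, O3 and H3 make up a ring of four atoms, and each of the four changing bonds is one side of it.

What is new in the product, `C[CH:9](C)NC(O)(O)[C:4](=O)[OH:3]`? The ring of the reactant is gone, and an open chain stands in its place. C9 now bears the former H3 beside its two methyl groups and the nitrogen, and C4 is the carbon of a carboxylic acid group, with O3 as its hydroxyl oxygen.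

The two barriers told here count from the separated molecules; in this class two molecules meet at the saddle point; all at B3LYP-D3(BJ)/def2-SVP in the gas phase, the geometries and harmonic frequencies too. No vibration is ever at rest; what all of them keep at absolute zero is the zero-point energy, and its change enters the barrier. With zero-point energy the barrier of this step reads 45.3 kcal/mol, in electronic energy 45.8 kcal/mol: they differ by the correction, -0.5 kcal/mol. Over 66 counted steps of the class: a median correction of -3.2 kcal/mol, -4.1 kcal/mol to -1.3 kcal/mol for four in five; this step's correction lies over that range. A margin of 1.9 kcal/mol around the electronic barrier less 3.2 kcal/mol took in at least four in five of these steps: keep it for a further step. Checked on this step itself: 42.6 kcal/mol from the rule, 45.3 kcal/mol from the calculation, a distance of 2.7 kcal/mol, outside the margin. On the same geometries the more reliable ωB97M-V/def2-TZVP gives this step an electronic barrier of 55.5 kcal/mol.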